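A: Start from the drawing, `C(O[CH:3]=[O:5])[C:6](=[O:9])[NH2:4]`. C6 is an amide carbon: it carries the carbonyl oxygen O9 and the nitrogen N4, and N4 carries H4. A methylene group and an ether oxygen link C6 to C3, the formate carbon, which bears its own carbonyl oxygen O5.

B: And the product?

A: `[H]/[N:4]=[C:6]1/CO[C@H:3]([OH:5])[O:9]1`. O9-C3 forms, and that closes a ring of five atoms as drawn. H4 changes its partner: N4-H4 breaks and O5-H4 forms.

B: What about the double bonds?

A: N4-C6 rises to a double bond. C6-O9 drops to a single bond. C3-O5 drops to a single bond as well, and O5 ends as a hydroxyl oxygen.

B: So C3, O5, H4, N4, C6 and O9 are all involved. What do they look like at the saddle point?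

A: There the reacting atoms form a ring of six atoms. The saddle point and the minima on both sides were optimised at B3LYP-D3(BJ)/def2-SVP; every other level is a single point on those geometries.

B: Then my questions are these. How high is the barrier, and how far does the number differ from one level to another? Give me the convention before any energy.

A: Throughout, barriers are counted from the minimum at the reactant end of the path; unless something else is named they are given in electronic energy, in the gas phase, at B3LYP-D3(BJ)/def2-SVP.

B: Take the dispersion term by itself to begin with.

A: At B3LYP-D3(BJ)/def2-SVP, in electronic energy, the D3(BJ) dispersion term lowers the barrier, counted from the minimum at the reactant end of the path, by 1.3 kcal/mol.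

B: What does going to another level do to the barrier?

A: Set against B3LYP-D3(BJ)/def2-SVP, M06-2X/def2-TZVP//B3LYP-D3(BJ)/def2-SVP moves the barrier, counted from the minimum at the reactant end of the path, by 0.7 kcal/mol, which counts as about the same, both in electronic energy in the gas phase.

B: And the remaining level?

A: Set against B3LYP-D3(BJ)/def2-SVP, ωB97M-V/def2-TZVP//B3LYP-D3(BJ)/def2-SVP moves the barrier, counted from the minimum at the reactant end of the path, by 0.2 kcal/mol, which counts as about the same, both in electronic energy in the gas phase.

B: Now the barriers themselves, side by side.

A: In the calculation, on the geometries optimised at B3LYP-D3(BJ)/def2-SVP, the saddle point's and those of the minima on both sides, the barrier in electronic energy above the minimum at the reactant end of the path in the gas phase comes to 59.8 kcal/mol at B3LYP-D3(BJ)/def2-SVP, 61.1 kcal/mol at B3LYP/def2-SVP, 60.5 kcal/mol at M06-2X/def2-TZVP and 59.5 kcal/mol at ωB97M-V/def2-TZVP.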